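What could the forecaster see, and what was hidden? It could see the drawn structures: the ketone `CC1C[CH2:4][C:3]1=O`, the alkene `C[CH:6]=[CH2:7]` and the single product `CC1C[CH2:4][CH:6](C)[CH2:7][C:3]1=O`. It was told the bonds that change. C6-C4 forms, C7-C3 forms and C4-C3 breaks, while C6-C7 drops to a single bond. The ketone has a ring of four atoms as drawn, and the product has a ring of six. No energy, no length and no bond order of the calculation lay before it.

How high should the barrier be? The forecaster reasoned that one sigma bond and one pi bond are exchanged for two sigma bonds in a four-centre arrangement with no catalyst. It thought that such an arrangement is electronically unfavourable. The forecaster argued that the carbonyl oxygen would stabilise the acyl centre, but it expected only slight help from that. A very high barrier was therefore expected.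

How long should the two new bonds be at the saddle point? The forecaster reasoned that C7 is the unhindered terminal carbon of the alkene. It thought that bonding there would put the developing radical or cationic character on C6, where the methyl group should stabilise it. The forecaster judged C3 to be the more electrophilic partner. C7-C3 was thus expected to be the shorter contact, and C6-C4 was expected to be the longer one.

Where should the transition state stand between the two sides? The forecaster argued that a strong release of energy would speak for an early one. It reasoned that against this C4-C3 would have to be considerably stretched, with one new bond advanced and the other not. Averaging over these changes, the forecaster concluded that the transition state would be central.

The energies are electronic energies at B3LYP-D3/TZVP in the gas phase, each side as the set optimised it, each molecule on its own: the energies and the saddle point come from the RGD1 data set, which assigned the saddle point to this reaction with a trained classifier and reports no path followed from it at a DFT level. Ours are the bond orders (Wiberg, IAO basis) and the IAO charges, at B3LYP-D3(BJ)/def2-SVP on the set's geometries.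

What has to be known about the geometry is the pair of new contacts. The optimised saddle point, where the reacting atoms form a ring of four atoms, has a C6-C4 distance of 2.42 Å at the transition state. On that contact, the forecast of 2.50 Å for C6-C4 was 0.08 Å too long, which counts as a hit. The other new contact appears as a C7-C3 distance of 1.74 Å. The forecast of 1.90 Å for C7-C3 was 0.16 Å too long. The breaking bond completes the ring, with a C4-C3 distance of 1.91 Å.

Next, what do the energies say? The reaction as a whole comes with a -43.2 kcal/mol reaction energy. The way back faces a 97.9 kcal/mol reverse barrier above the product. In the forward direction the calculation finds a barrier of 54.7 kcal/mol above the separate reactants. As to its height, the blind forecast of 80.0 kcal/mol for the barrier was 25.3 kcal/mol too high.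

How far has each bond come in bond order? For the new bonds, C6-C4 has made 20% of its change in bond order at the transition state, and C7-C3 has made 64% of its change in bond order. For the breaking one, C4-C3 has made 42% of its change in bond order. Over the set, the three forming and breaking bonds have made 42% of their change in bond order on average. On the position of the saddle point: the blind forecast that the transition state would be central holds: this is a central transition state.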